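The forecaster saw the drawn structures, the list of changing bonds, the level and the medium; no geometry, no energy and no bond order of the saddle point lay before it. The step in question is `N[CH:3](N)[CH:5](N)C[NH2:1]>>N[CH2:3]N.N[CH:5]1C[NH:1]1`. In the reactant `N[CH:3](N)[CH:5](N)C[NH2:1]`, C3 bears two amino groups and is bonded to C5, which bears one amino group and a methylene carbon; that methylene carbon bears N1, and N1 bears H1. On the product side there are two molecules, `N[CH2:3]N` and `N[CH:5]1C[NH:1]1`. Between the two drawings C3-C5 breaks and N1-H1 breaks, while C3-H1 forms and C5-N1 forms. The new C5-N1 bond closes a three-membered ring made of C5, the methylene carbon and N1. The four reacting atoms form a ring of four at the transition state.

From these drawings alone, the forecaster reasoned toward a costly step. It reasoned that the carbon-carbon bond to be cleaved would be an ordinary single bond, and that the amino groups on its two carbons would do little to weaken it. The forecaster argued that closing a three-membered ring would burden the product, and that N1 would have to bend sharply to reach C5. The forecaster judged a hydrogen shift from nitrogen to carbon to be unfavourable in its direction. The barrier was therefore expected to be high. The forecaster inferred that a transition state of such a step should look like the products. It should then be late, with the carbon-nitrogen contact expected to be substantially formed and the N-H bond expected to be well stretched.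

The geometry comes before the energies. At the saddle point the calculation gives lengths of 1.26 Å for C3-H1 and 2.50 Å for C5-N1 and 1.45 Å for N1-H1 and 2.52 Å for C3-C5 at the transition state. Lengths alone do not say what share of its change each bond has made, and for that a scheme is needed: bond orders are Wiberg bond orders in the IAO basis and charges are IAO charges, at B3LYP-D3(BJ)/def2-SVP on the data set's geometries. For the two bonds that form, the calculation gives a C3-H1 bond order of 0.58 at the transition state and a C5-N1 bond order of 0.24. For the two bonds that break, it gives an N1-H1 bond order of 0.33 and a C3-C5 bond order of 0.20. On the share of change in the hydrogen transfer: C3-H1 has made 62% of its change in bond order, and N1-H1 has made 64% of its change in bond order. On the two bonds at C5: C3-C5 has made 80% of its change in bond order, and C5-N1 has made 22% of its change in bond order. Among these, at the transition state, C3-C5 is further along than C5-N1. Across all four, the four forming and breaking bonds have made 57% of their change in bond order on average at the transition state. The charges on the four reacting atoms are, as the calculation gives them, 0.17 e on H1, -0.67 e on N1 and 0.06 e on C5, beside -0.08 e on C3.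

The energies need their convention stated: the level is B3LYP-D3/TZVP in the gas phase and the energies are given in electronic energy, unless something else is named; a barrier is counted from the reactant as the data set optimised it on its own. Bond orders and charges are ours, at B3LYP-D3(BJ)/def2-SVP on the geometries of the RGD1 data set; the energies are that set's own, at B3LYP-D3/TZVP; the set assigned the saddle point to this reaction with a trained classifier, and it reports no path followed from it at a DFT level. The calculation gives a barrier in electronic energy at B3LYP-D3/TZVP in the gas phase (above the reactant as the data set optimised it on its own) that comes to 85.0 kcal/mol. For the two sides it gives a reaction energy in electronic energy at B3LYP-D3/TZVP in the gas phase (between the molecules of the two sides, each as the data set optimised it on its own) that comes to 37.8 kcal/mol. For the back reaction it gives a 47.3 kcal/mol reverse barrier in electronic energy at B3LYP-D3/TZVP in the gas phase (above the separate products, each as the data set optimised it on its own).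

The verdicts can now be taken item by item. On the barrier: the blind forecast of 70.0 kcal/mol for the barrier in electronic energy at B3LYP-D3/TZVP in the gas phase (above the reactant as the data set optimised it on its own) was 15.0 kcal/mol too low. On the ring-closing bond: the blind forecast of 1.95 Å for C5-N1 at the transition state was 0.55 Å too short. On the N-H bond: the forecast of 1.30 Å for N1-H1 was 0.15 Å too short, which counts as a hit. On the position of the saddle point: the blind forecast that the transition state would be late does not hold: the transition state is central.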